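`FC(F)(F)/[CH:8]=[CH:4]/[CH:3]=[CH2:6].O=C/[CH:7]=[CH:1]/C(F)(F)F>>O=C[C@H:7]1[C@@H:8](C(F)(F)F)[CH:4]=[CH:3][CH2:6][C@@H:1]1C(F)(F)F`

`C/[CH:8]=[CH:4]/[CH:3]=[CH2:6].O=C/[CH:7]=[CH:1]/C(F)(F)F>>C[C@@H:8]1[CH:4]=[CH:3][CH2:6][C@@H:1](C(F)(F)F)[C@@H:7]1C=O`

The two reactions drawn here belong to one class: read from left to right, each is a Diels-Alder reaction.

One group separates the two structures: on C8 the trifluoromethyl member carries a trifluoromethyl group, and the methyl member carries a methyl group. The diene of each member is an open chain of four carbons, C8, C4, C3 and C6, with double bonds C4-C8 and C6-C3 joined through the single bond C3-C4; C6 is a methylene end. The second molecule is the same in both members: an alkene, C1-C7, with a formyl group on C7 and a trifluoromethyl group on C1.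

The bond changes as drawn are alike in both reactions. The new bond C6-C1 forms between the methylene end and the carbon bearing the unvaried trifluoromethyl group. The new bond C8-C7 forms between the substituted end of the diene and the carbon bearing the formyl group. Each of C4-C8, C6-C3 and C1-C7 drops to a single bond, C3-C4 rises to a double bond, and no pair of bonded atoms comes apart. The varied group stands directly on C8, an atom that gains a bond.

Each product is a cyclohexene, a ring of the six carbons C7, C8, C4, C3, C6 and C1, with its double bond at C3-C4. The formyl group stands on C7, and C1 and C8 flank it. The product of the trifluoromethyl member carries a trifluoromethyl group on both C1 and C8; that of the methyl member carries a trifluoromethyl group on C1 and a methyl group on C8.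

For either member a barrier is the height above the separated molecules; the energies at both levels rest on the geometries optimised at B3LYP-D3(BJ)/def2-SVP; all barriers here are electronic energies in the gas phase; no lower barrier is named where the two lie within 1.0 kcal/mol.

At M06-2X/def2-TZVP one finds a barrier of 12.9 kcal/mol for the trifluoromethyl member and of 11.4 kcal/mol for the methyl member; between the two lies a gap of 1.5 kcal/mol, the methyl member being the lower.

The trifluoromethyl member's barrier stands at 13.9 kcal/mol and the methyl member's at 12.5 kcal/mol at ωB97M-V/def2-TZVP, a gap of 1.4 kcal/mol with the methyl member as the lower.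

From M06-2X/def2-TZVP to ωB97M-V/def2-TZVP the trifluoromethyl member's barrier moves by +1.0 kcal/mol and the methyl member's by +1.1 kcal/mol; taken as the methyl member's barrier less the trifluoromethyl member's, the gap is -1.5 kcal/mol at M06-2X/def2-TZVP and -1.4 kcal/mol at ωB97M-V/def2-TZVP, a move of 0.1 kcal/mol.

Among 3,577 counted pairs that 3,821 reactions of the class form, barriers move by 0.8 kcal/mol in the median, gaps by 0.2 kcal/mol, each taken without its sign; in eight of ten pairs the gap moves by 0.3 kcal/mol at most; of the 1,957 pairs whose gap is called at M06-2X/def2-TZVP, the order at ωB97M-V/def2-TZVP is the same in 1,832, the reverse in none and too close to call in 125; this pair is one of those counted.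

With a further pair of the class in view, the estimate of the gap at ωB97M-V/def2-TZVP is the gap at M06-2X/def2-TZVP, to within 0.3 kcal/mol in eight cases of ten; a barrier by itself moves by 0.8 kcal/mol in the median, at least twice as far as a gap (0.2 kcal/mol); how true either level is lies outside these numbers.

This pair's gap moves by 0.1 kcal/mol, within the allowance of 0.3 kcal/mol; the pair's order holds: the methyl member has the lower barrier at M06-2X/def2-TZVP and at ωB97M-V/def2-TZVP.

How often such an estimate holds was counted on some computed cases of the class; for further cases it may hold less often.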